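`COC[C@H:4](C(=O)OC)[CH2:1][O:3][C:7](C)=[O:9]`

A: Start with C4. It carries H4, a methoxymethyl group, a methyl ester group and C1. C1 is a methylene carbon bonded to O3, and O3 belongs to an acetate group whose carbonyl carbon C7 bears O9.

B: Write the step out, then.

A: `COC[C@H:4](C(=O)OC)[CH2:1][O:3][C:7](C)=[O:9]>>COC[C:4](C(=O)OC)=[CH2:1].C[C:7](=[O:3])[OH:9]`

A: As drawn, from left to right, this step is an ester pyrolysis (syn elimination of an acid from a carboxylic or carbonic ester).

B: Which bonds change as drawn?

A: H4-O9 forms, while H4-C4 and C1-O3 break. C4-C1 rises to a double bond, O3-C7 rises to a double bond and C7-O9 drops to a single bond.

B: What would someone expect from the structures alone?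

A: The forecaster reasoned that a ring of C1, O3, C7, O9, H4 and C4 would link the three changes in one motion, with no intermediate. It expected a single transition state. The forecaster judged H4 acidic because the ester group sits on C4, and it expected the shift of H4 to O9 to run ahead of the cleavage of C1-O3. The forecaster reasoned that bond making and bond breaking should both be advanced at the saddle point, which would place it midway between the two ends. The forecaster thought the cost of breaking a carbon-oxygen bond and a carbon-hydrogen bond in one motion should be great. It reasoned that the ester group on C4 should trim that cost without removing it.

B: Let us go along the path. What are the terms?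

A: Here the level is B3LYP-D3(BJ)/def2-SVP in the gas phase, energies are told in electronic energy and a barrier is measured from the minimum at the reactant end of the path, save where something else is named. The bond orders are of Wiberg's kind, in the IAO basis. Watch H4-O9, H4-C4 and C1-O3. 3% into the stretch of the path in which the bonds change, the electronic energy at B3LYP-D3(BJ)/def2-SVP in the gas phase stands at 10.6 kcal/mol above the minimum at the reactant end of the path; H4-O9 is 1.84 Å long (bond order 0.05), H4-C4 is 1.10 Å long (0.83), C1-O3 is 1.45 Å long (0.91).

B: Where does the transition state lie?

A: The transition state lies at 59% of the stretch of the path in which the bonds change. The blind forecast that the transition state would be central holds: early or late is judged here by the bond orders: on average the three forming and breaking bonds have come 58% of their way at the transition state (early under 40%, late over 60%), which makes it central; the place on the way, in per cent of the stretch, is a second measure.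

B: How do H4-C4 and H4-O9 move along the path?

A: Along the path H4-C4 and H4-O9 change together.

B: And H4-O9 against C1-O3?

A: The blind forecast that H4-O9 would change before C1-O3 along the path stays open: the calculation does not settle it.

B: How high is the saddle point?

A: The calculation gives a 41.8 kcal/mol barrier at ωB97M-V/def2-TZVP//B3LYP-D3(BJ)/def2-SVP in the gas phase, in electronic energy, above the minimum at the reactant end of the path. Beside it stands a 38.0 kcal/mol barrier at B3LYP-D3(BJ)/def2-SVP in the gas phase, in electronic energy, above the minimum at the reactant end of the path. The blind forecast of 42.0 kcal/mol for the barrier in electronic energy above the minimum at the reactant end of the path at B3LYP-D3(BJ)/def2-SVP in the gas phase came out 4.0 kcal/mol too high.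

B: And the form of the profile?

A: The blind forecast that the path would run in one stage holds: the path has a single stage.

B: Where do H4-O9, H4-C4 and C1-O3 stand beyond the saddle point?

A: 98% into the stretch of the path in which the bonds change, the electronic energy at B3LYP-D3(BJ)/def2-SVP in the gas phase stands at 21.8 kcal/mol above the minimum at the reactant end of the path; H4-O9 is 0.98 Å long (bond order 0.78), H4-C4 is 1.95 Å long (0.05), C1-O3 is 2.29 Å long (0.08). The path goes on beyond the point at 98% of that stretch: the energy there is still 12.4 kcal/mol above the minimum at the product end of the path. The whole step comes with a 9.4 kcal/mol reaction energy at B3LYP-D3(BJ)/def2-SVP in the gas phase, in electronic energy, between the minima at the two ends of the path.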